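Question: how high is the barrier of the step `C=C[CH:2]([OH:8])[O:4]C[C:6](C)=[CH2:5]>>C=C[CH:2]=[O:8].C[C:6]1([CH3:5])C[O:4]1`, and how far does that number differ from one level of theory to the next?

The ring of atoms in which the bonds change holds six atoms at the saddle point: C5, H8, O8, C2, O4 and C6. In the reactant, C2 carries a vinyl group and the hydroxyl group made up of O8 and H8. O4 links C2 through a methylene carbon to C6, which bears a methyl group and the double bond to C5. H8 passes from O8 to C5: H8-O8 breaks and C5-H8 forms. O4 leaves C2 for C6: O4-C2 breaks and C6-O4 forms. C2-O8 rises to a double bond, and C6-C5 drops to a single bond. Two molecules come out of this step: `C=CC=O` and `C[C:6]1([CH3:5])C[O:4]1`, whose three-membered ring holds C6, O4 and the methylene carbon.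

The saddle point and the minima on both sides were optimised at B3LYP-D3(BJ)/def2-SVP in the gas phase, and every other level is a single point on those structures. What barrier belongs to the level of the optimisation? What do the single points give? How large is each shift?

Unless something else is named, an energy here is an electronic energy at B3LYP-D3(BJ)/def2-SVP in the gas phase, and a barrier is counted from the minimum at the reactant end of the path. For the level of the optimisation, the calculation finds a barrier in electronic energy above the minimum at the reactant end of the path at B3LYP-D3(BJ)/def2-SVP in the gas phase that comes to 52.3 kcal/mol. A first single point gives a barrier in electronic energy above the minimum at the reactant end of the path at B3LYP/def2-SVP//B3LYP-D3(BJ)/def2-SVP in the gas phase that comes to 52.4 kcal/mol. The second single point brings a barrier in electronic energy above the minimum at the reactant end of the path at M06-2X/def2-TZVP//B3LYP-D3(BJ)/def2-SVP in the gas phase that comes to 64.1 kcal/mol.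

Now the reaction energies, in the same order of levels. The optimised structures yield a reaction energy in electronic energy between the minima at the two ends of the path at B3LYP-D3(BJ)/def2-SVP in the gas phase that comes to 6.7 kcal/mol. The first single point yields a reaction energy in electronic energy between the minima at the two ends of the path at B3LYP/def2-SVP//B3LYP-D3(BJ)/def2-SVP in the gas phase that comes to 4.5 kcal/mol. The second yields a reaction energy in electronic energy between the minima at the two ends of the path at M06-2X/def2-TZVP//B3LYP-D3(BJ)/def2-SVP in the gas phase that comes to 8.5 kcal/mol.

The shifts of the barrier remain, each taken against the level of the optimisation. As for the dispersion term, at B3LYP-D3(BJ)/def2-SVP, in electronic energy, the D3(BJ) dispersion term moves the barrier, counted from the minimum at the reactant end of the path, by 0.1 kcal/mol, which counts as about the same. As for the second single point, in electronic energy in the gas phase, the change from B3LYP-D3(BJ)/def2-SVP to M06-2X/def2-TZVP//B3LYP-D3(BJ)/def2-SVP raises the barrier, counted from the minimum at the reactant end of the path, by 11.8 kcal/mol.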